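Let us start with what stands on the board, the two molecules `C=[C:7](C)[CH2:5]C` and `C[CH:2]([OH:1])[NH2:4]`. In the left-hand molecule, C7 is an alkene carbon: it has a double bond to a terminal methylene, a methyl group, and the methylene C5, which in turn carries a methyl group. So C7 has no hydrogen on it, and C5 sits right next to the double bond. In the right-hand molecule, C2 carries four different things: a methyl group, one hydrogen, the hydroxyl oxygen O1 and the amino nitrogen N4. H1 is the hydroxyl hydrogen on O1. Neither molecule carries a formal charge.

The reaction as drawn is `C=[C:7](C)[CH2:5]C.C[CH:2]([OH:1])[NH2:4]>>C[CH:2]=[O:1].C[CH3:5].C=[C:7](C)[NH2:4]`. Three products stand on the right of the arrow: `C[CH:2]=[O:1]`, `C[CH3:5]` and `C=[C:7](C)[NH2:4]`. Let us go through the changes one at a time. Two bonds form: H1-C5 and N4-C7. Three bonds break: O1-H1, C2-N4 and C5-C7. C2-O1 rises to a double bond. The double bond at C7 is drawn on both sides of the arrow. So N4 moves from C2 to C7, and H1 moves from O1 to C5. If we walk through O1, H1, C5, C7, N4 and C2, we arrive back at O1, and the reacting atoms form a ring of six atoms at the transition state.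

What would one expect from these structures alone? The forecaster reasoned that the cleavage of C5-C7 would cost the most. It argued that this saturated bond would have to break with no polar assistance and no conjugation to support the fragments. It expected that cost to set the height of the barrier. The forecaster reasoned that H1 would be the lightest and most flexible part and would start to move first. It expected C2-N4 to lag, since the nitrogen would need to be engaged with C7 before letting go of C2. The transition state should come late, since the carbon-carbon cleavage would advance only with the hydrogen largely transferred and the nitrogen close to C7. The forecaster concluded that the hydrogen transfer and the heavy-atom reorganization would be separated in time, and that the path would show two stages through a single transition state.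

Now we follow the path from the reactant end. To put energies on it we need a convention: unless something else is named, an energy here is an electronic energy at B3LYP-D3(BJ)/def2-SVP in the gas phase, and a barrier is counted from the complex of the two partners. For the bonds, by bond order is meant the Wiberg bond order in the IAO basis.

Where along the way is the summit? The transition state comes at 54% of the stretch of the path in which the bonds change. Let us stop there and look at the two forming bonds and the three breaking ones side by side, each with its length and its bond order. 54% into the stretch of the path in which the bonds change, the electronic energy at B3LYP-D3(BJ)/def2-SVP in the gas phase stands at 83.0 kcal/mol above the complex of the two partners; H1-C5 is 1.80 Å long (bond order 0.13), N4-C7 is 1.50 Å long (0.89), O1-H1 is 1.01 Å long (0.71), C2-N4 is 1.54 Å long (0.85), C5-C7 is 2.32 Å long (0.34).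

How high is this summit? The calculation gives a barrier in electronic energy above the complex of the two partners at B3LYP-D3(BJ)/def2-SVP in the gas phase that comes to 83.0 kcal/mol. Beside it we set a barrier in electronic energy above the complex of the two partners at ωB97M-V/def2-TZVP//B3LYP-D3(BJ)/def2-SVP in the gas phase that comes to 88.7 kcal/mol. On the height, the blind forecast of 62.0 kcal/mol for the barrier in electronic energy above the complex of the two partners at B3LYP-D3(BJ)/def2-SVP in the gas phase was 21.0 kcal/mol too low. Now the place of the saddle point on the path. The blind forecast that the transition state would be late does not hold: judged by how far the bond changes have come, the transition state is early.

Then the sequence. Do the bonds change together or one after the other? We begin with the two bonds at C7, the one that forms and the one that breaks. N4-C7 is half changed at 13% of the stretch of the path in which the bonds change, and C5-C7 is half changed at 46% of that stretch. Along the path C5-C7 lags behind N4-C7. Then we turn to the two bonds at H1, the one on O1 and the one on C5. Along the path C5-C7 changes before O1-H1, and along the path O1-H1 and H1-C5 change together. So the guesses that H1 would move first and that the carbon-carbon cleavage would wait for the hydrogen transfer do not hold. The blind forecast that O1-H1 would change before C2-N4 along the path has the numbers leaning in its favor: the bond orders put O1-H1 ahead, though not by enough on every measure for a firm call. And the shape of the whole path? The forecast that the path would run in two stages holds: the path runs in two stages through a single transition state, with no minimum between them.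

One more stop remains, close to the far edge of the stretch in which the bonds change. We look at the same five bonds again, in the same order, with the three breaking ones in view.

99% into the stretch of the path in which the bonds change, the electronic energy at B3LYP-D3(BJ)/def2-SVP in the gas phase stands at 22.6 kcal/mol above the complex of the two partners; H1-C5 is 1.09 Å long (bond order 0.94), N4-C7 is 1.42 Å long (1.05), O1-H1 is 2.08 Å long (0.02), C2-N4 is 2.18 Å long (0.18), C5-C7 is 3.07 Å long (0.00). At 99% of that stretch the path is not yet at its end: the energy there lies 16.9 kcal/mol above the minimum at the product end of the path. The step has a reaction energy in electronic energy between the minima at the two ends of the path at B3LYP-D3(BJ)/def2-SVP in the gas phase that comes to 5.7 kcal/mol.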